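I take the drawing as it stands: `C[C:5](Cc1ccco1)=[O+:4][BH3-:6]>>C[C@H:5](Cc1ccco1)[O:4][BH2:6]`. The forecaster reasoned that O4 already carries the boron, so C5 should be pulled toward a cationic centre. I stay with that drawing a moment and list what it plainly shows. O4 stands between C5 and B6. On the left, O4 has a formal plus charge and B6 a formal minus charge. On the right, neither atom has a formal charge. B6 carries three hydrogens on the left and two on the right. The one that moves is H6. C5 also carries a methyl group and a methylene. That methylene leads to a furan ring. The ring has five atoms. So the change is local. H6-C5 forms and B6-H6 breaks. C5-O4 drops to a single bond. On the right, C5 has four different groups.

The step drawn here, read from left to right, is a hydride shift from boron to carbon in the Lewis adduct of a borane and a carbonyl compound.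

Now I follow the forecaster's reasoning, one step at a time. The forecaster pictured H6 crossing inside a compact ring of B6, O4, C5 and H6. It reasoned that the positive charge on oxygen would be discharged during the crossing. The forecaster judged that bending H6 toward carbon would be the main cost. It argued that the strong driving force should hold the barrier down. The forecaster concluded that these two terms would fix the height of the barrier. Next came the look of the transition state. The forecaster reasoned that a strongly exothermic step should have an early transition state. It expected B6-H6 to be stretched only moderately. It also expected H6-C5 to be still long.

That is the whole forecast. I commit to an order of questions now: height, then the two distances, then how far the bonds have come.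

Height needs a convention. What follows is electronic energy at ωB97M-V/def2-TZVP on geometries from B3LYP-D3(BJ)/def2-SVP in the gas phase wherever nothing else is named, with each barrier counted from the minimum at the reactant end of the path. The step has a 14.6 kcal/mol barrier in electronic energy above the minimum at the reactant end of the path at ωB97M-V/def2-TZVP//B3LYP-D3(BJ)/def2-SVP in the gas phase. The blind forecast of 15.0 kcal/mol for the barrier in electronic energy above the minimum at the reactant end of the path at ωB97M-V/def2-TZVP//B3LYP-D3(BJ)/def2-SVP in the gas phase came out 0.4 kcal/mol too high, which counts as a hit.

I also want the other end of the energy profile. Between the two ends lies a -32.6 kcal/mol reaction energy in electronic energy between the minima at the two ends of the path at ωB97M-V/def2-TZVP//B3LYP-D3(BJ)/def2-SVP in the gas phase.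

Is there one crossing point to examine? The path has a single stage. The optimised structure has a single imaginary frequency of 244i cm-1. I look at what moves in that mode. Of the stretching of the two forming and breaking bonds in the imaginary mode, H6-C5 makes up 99%. Of the stretching of the two forming and breaking bonds in the imaginary mode, B6-H6 makes up 1%.

Now the distances, and I begin on the boron side. The reactant end of the path has a B6-H6 distance of 1.23 Å at the reactant end of the path. The transition state has a B6-H6 distance of 1.23 Å at the transition state. The forecast of 1.35 Å for B6-H6 came out 0.12 Å too long.

Next I cross to the carbon side. The product end of the path has an H6-C5 distance of 1.10 Å at the product end of the path. The transition state has an H6-C5 distance of 2.12 Å at the transition state. The forecast of 1.55 Å for H6-C5 came out 0.57 Å too short.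

Distances are one measure. I want a second one, and I define it before using it. By bond order is meant the Wiberg bond order in the IAO basis, by charge the IAO charge, at B3LYP-D3(BJ)/def2-SVP. The moving hydrogen comes next, with a bond order of 0.04 for H6-C5 at the transition state and a bond order of 0.90 for B6-H6. At O4, the transition state has a bond order of 1.50 for C5-O4 and a bond order of 0.51 for B6-O4.

I check the charges beside their starting values. For H6 I set a charge of -0.04 e on H6 at the reactant end of the path beside a charge of -0.03 e on H6 at the transition state. For B6 I set a charge of -0.27 e on B6 at the reactant end of the path beside a charge of -0.20 e on B6 at the transition state.

One question remains: how far have the two bonds come? H6-C5 has covered 3% of the way to its product bond order. Likewise, B6-H6 has covered 6% of the way to its product bond order. On average the two forming and breaking bonds stand at 4% of their change in bond order. The blind forecast that the transition state would be early holds: the saddle point is early.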